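`CC(=O)[CH:7]=[N+:5]=[N-:3].CC/[CH:1]=[CH:8]/C`

The ring of atoms in which the bonds change has five members at the saddle point, C1, N3, N5, C7 and C8, and these atoms come from two molecules: `CC(=O)[CH:7]=[N+:5]=[N-:3].CC/[CH:1]=[CH:8]/C>>CC[C@H:1]1[N:3]=[N:5][C@@H:7](C(C)=O)[C@@H:8]1C`. The step drawn here, read from left to right, is a 1,3-dipolar cycloaddition of a diazo compound to an alkene.

The diazo compound supplies three of the five atoms, in the chain C7, N5, N3. C7 is a carbon bearing one hydrogen and an acetyl group, attached through the carbonyl carbon of that group. N5 is the inner nitrogen of the diazo unit and carries the formal positive charge as drawn. N3 is the terminal nitrogen and carries the formal negative charge. The alkene supplies the other two atoms. C1 and C8 are the carbons of its double bond, and each bears one hydrogen. C1 also bears an ethyl group and C8 a methyl group, and these two groups are drawn trans across the double bond.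

Two bonds form in this step. C7-C8 forms, joining the acetyl-bearing carbon of the diazo compound to the methyl-bearing carbon of the alkene. N3-C1 forms, joining the terminal nitrogen to the ethyl-bearing carbon. C7-N5 drops to a single bond, and C8-C1 drops to a single bond. N5-N3 is drawn as a double bond in the diazo compound and as a double bond in the product. The product carries a formal charge on neither N5 nor N3.

The product is a neutral five-membered ring, read around as C1, N3, N5, C7, C8. Its two nitrogens are joined by the double bond, and each of them is bonded to one ring carbon. C7 keeps its hydrogen and its acetyl group, C8 its hydrogen and its methyl group, and C1 its hydrogen and its ethyl group. These three ring carbons are drawn with a defined configuration, and C8 stands between the other two. In the calculation the acetyl carbonyl group is turned s-trans to the reacting C7-N5 double bond at the saddle point.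

At B3LYP-D3(BJ)/def2-SVP in the gas phase: electronic energies, counted from the complex of the two partners; a bond's progress is the share made of its change in Wiberg bond order between the path's two ends. The step has a barrier of 22.6 kcal/mol and a reaction energy of -21.1 kcal/mol. The saddle point in numbers: C7-C8 2.24 Å (bond order 0.34) and N3-C1 2.19 Å (bond order 0.34). On the mean the two forming bonds have come 35% of their way at the saddle point; the 657 steps of its class computed alike show a median of 34%, eight of ten between 27% and 39%: this step lies inside that span. Cut in two at their median reaction energy, -23.3 kcal/mol, these steps part so: the more downhill half has its saddle points at a median of 32%, the other half at 37%: in this class the bonds have come less far at the saddle points of the more downhill steps; this step is of the less downhill half. Over 87 classes computed alike the classes' saddle points lie at a median of 27% in the most downhill third of the classes, by their median reaction energies (-107.9 kcal/mol to -31.5 kcal/mol), of 39% in the middle third and of 51% in the third at the uphill end (-9.5 kcal/mol to +39.7 kcal/mol); this step's class, at -23.3 kcal/mol, stands in the middle third; for related steps textbooks know this direction, the more downhill the earlier the saddle point, as the Hammond postulate. A next step of this step's class has 7 points to allow for around the class's median: eight of ten or more of its steps keep within that; less far the more downhill that next step is. For steps of this kind the more reliable ωB97M-V/def2-TZVP puts the reaction energy about 8 kcal/mol lower than B3LYP-D3(BJ)/def2-SVP does, which would make it about -29 kcal/mol for this step. At ωB97M-V/def2-TZVP the median reaction energy for this step's class would be about -31 kcal/mol in place of -23.3 kcal/mol.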